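`[CH2:7]=[N+:3]=[N-:6].CC(C)[C:5]#[CH:8]>>CC(C)[C:5]1=[CH:8][CH2:7][N:3]=[N:6]1`

`CC[CH:7]=[N+:3]=[N-:6].CC(C)[C:5]#[CH:8]>>CC[C@H:7]1[N:3]=[N:6][C:5](C(C)C)=[CH:8]1`

Taken from left to right as drawn, the one reaction is a 1,3-dipolar cycloaddition of a diazo compound to an alkyne and so is the other.

Both reactions use one alkyne, with an isopropyl group on C5 and a hydrogen on C8, and both use a diazo chain of C7, N3 and N6. On the left-hand side of each reaction stand two separate molecules, the diazo compound and the alkyne, with a plus charge drawn on N3 and a minus charge on N6. On the right-hand side of each stands one molecule, a five-membered ring of C5, C8, C7, N3 and N6, with no formal charges. Two bonds are new there: C7-C8 forms between the diazo carbon and the alkyne carbon with the hydrogen, and N6-C5 forms between the end nitrogen and the alkyne carbon with the isopropyl group. C7-N3 drops to a single bond. C8-C5, a triple bond on the left, is a double bond in the ring. No link between labelled atoms is gone altogether. The one group that changes sits on C7, an atom whose bonds change. On the left-hand side, C7 carries two hydrogens in the hydrogen member, and one hydrogen and an ethyl group in the ethyl member. On the right-hand side the group is still directly on C7, now a ring carbon joined to C8 and N3.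

At neither level is a structure relaxed again: reactants and products stand as optimised at B3LYP-D3(BJ)/def2-SVP; the reaction energies compared are electronic ones, for the gas phase; reaction energies are ranked with their signs, the more negative being the lower, and not ranked at 1.0 kcal/mol or less apart; one definition serves both members: right-hand side less left-hand side, taken between the separate, relaxed molecules of the two sides.

Taken at B3LYP-D3(BJ)/def2-SVP, the reaction energy is -56.1 kcal/mol in the hydrogen member's case and -57.7 kcal/mol in the ethyl member's; the two differ by 1.6 kcal/mol, with the ethyl member the lower.

At B3LYP-D3(BJ)/def2-TZVP the hydrogen member shows a reaction energy of -50.9 kcal/mol, the ethyl member one of -52.0 kcal/mol; the difference comes to 1.1 kcal/mol, and the lower value belongs to the ethyl member.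

The ethyl member's reaction energy less the hydrogen member's equals the energy of an exchange on paper, in which the ethyl member's reaction runs forwards and the hydrogen member's backwards.

The shifts from B3LYP-D3(BJ)/def2-SVP to B3LYP-D3(BJ)/def2-TZVP are +5.2 kcal/mol (the hydrogen member) and +5.7 kcal/mol (the ethyl member); the difference between the two changes by 0.5 kcal/mol, from -1.6 kcal/mol to -1.1 kcal/mol.

The count for this class covers 329 pairs built from 315 reactions: the median shift of a reaction energy is 5.2 kcal/mol in size, the median change of a difference 0.6 kcal/mol; eight in ten differences change by 1.2 kcal/mol or less; 261 pairs can be ranked at B3LYP-D3(BJ)/def2-SVP, and at B3LYP-D3(BJ)/def2-TZVP the ranking is unchanged in 228, reversed in 3 and lost, as too close, in 30; this pair is part of that count.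

For one more pair from the class, the difference at B3LYP-D3(BJ)/def2-TZVP can be put equal to the one at B3LYP-D3(BJ)/def2-SVP, a rule that is off by 1.2 kcal/mol or less eight times out of ten; of the 261 ranked pairs the ranking survives in 228; single reaction energies are shifted at least twice as much, 5.2 kcal/mol against 0.6 kcal/mol in the median; agreement between the two settings is counted; the accuracy of either level is a separate matter.

For this pair the rule is off by 0.5 kcal/mol, a miss within the 1.2 kcal/mol that covers eight pairs in ten; the ranking is the same both times: the ethyl member lies lower at B3LYP-D3(BJ)/def2-SVP and at B3LYP-D3(BJ)/def2-TZVP.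

How often such an estimate holds was counted on some computed cases of the class; for further cases it may hold less often.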